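For `Cl[C:1]#[N+:6][N-:7]c1ccccc1.C1C[C:9](=[O:8])C1>>Cl[C:1]1=[N:6][N:7](c2ccccc2)[C:9]2(CCC2)[O:8]1`, the bonds to make are C1-O8 and N7-C9. The step drawn here, read from left to right, is a 1,3-dipolar cycloaddition of a nitrile imine to a carbonyl group.

Left side, for my own reference. The nitrile imine `Cl[C:1]#[N+:6][N-:7]c1ccccc1` is an open chain: C1 carries a chlorine atom and is triple-bonded to N6, N6 is singly bonded to N7, and N7 carries a phenyl ring. Formal charges as drawn: plus on N6, minus on N7. Its partner `[O:8]=[C:9]1CCC1` is cyclobutanone, a four-membered carbon ring in which C9 is the carbonyl carbon, double-bonded to O8 and flanked by two ring methylene groups.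

Right side. The product `Cl[C:1]1=[N:6][N:7](c2ccccc2)[C:9]2(CCC2)[O:8]1` is a single molecule with no formal charges. C1-O8 is the new bond from the carbon end of the chain to the carbonyl oxygen, and N7-C9 is the new bond from the nitrogen end to the carbonyl carbon. The new five-membered ring runs C1, N6, N7, C9, O8 and back to C1. No atom leaves either partner, and no pair of bonded atoms comes apart completely. C1-N6, triple on the left, is a double bond on the right. O8-C9 drops to a single bond. C9 now bears O8, N7 and its two ring methylene groups, and it is a spiro centre shared by the five-membered ring and the four-membered ring. C1 bears chlorine, O8 and N6; N7 bears phenyl, N6 and C9.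

All energies are electronic energies in the gas phase; the two levels differ in how the energy is computed, not in the structures: the geometries are those of B3LYP-D3(BJ)/def2-SVP; a reaction energy is the difference between the separate, relaxed molecules of the two sides. The reaction energy of this step is -51.7 kcal/mol at B3LYP-D3(BJ)/def2-SVP, -57.8 kcal/mol at ωB97M-V/def2-TZVP: the reaction energy shifts by -6.1 kcal/mol. Among the 67 steps counted for this class, the median shift is -5.9 kcal/mol and eight of ten fall between -7.6 kcal/mol and -4.9 kcal/mol; this step is among those counted and lies inside that span. For a further step in this class, the reaction energy at ωB97M-V/def2-TZVP is estimated as the one at B3LYP-D3(BJ)/def2-SVP less 5.9 kcal/mol, usually to within 1.7 kcal/mol, as far as that span reaches from the median; such a margin covers the move from one level to the other and says nothing of the error left at the second. For this step the rule yields -51.7 kcal/mol less 5.9 kcal/mol, that is -57.6 kcal/mol, where ωB97M-V/def2-TZVP gives -57.8 kcal/mol, 0.2 kcal/mol away, inside the margin.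

How often such an estimate holds was counted on some computed cases of the class; for further cases it may hold less often.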